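`C=C/[CH:3]=[CH:6]\[CH:7]=[CH:1]/[CH2:4]C1CCC1>>C=C[CH2:3]/[CH:6]=[CH:7]\[CH:1]=[CH:4]\C1CCC1`

`C=C/[CH:3]=[CH:6]\[CH:7]=[CH:1]/[CH2:4]C1OCCO1>>C=C[CH2:3]/[CH:6]=[CH:7]\[CH:1]=[CH:4]\C1OCCO1`

Each of the two reactions drawn here, read from left to right, is a [1,5]-sigmatropic hydrogen shift.

The single change between the two structures is the group on C4. In the cyclobutyl member that group is a cyclobutyl ring; in the 1,3-dioxolan-2-yl member it is a 1,3-dioxolan-2-yl ring. The cyclobutyl ring is a saturated carbocycle of four carbon atoms. The 1,3-dioxolan-2-yl ring has five members, two oxygen atoms and three carbon atoms, and it is joined to the chain through the carbon between the two oxygens. Each reactant is an open-chain triene: a terminal vinyl group is bonded to C3, C3 is double-bonded to C6, C6 is singly bonded to C7, C7 is double-bonded to C1, and C1 is bonded to the methylene carbon C4, which bears H4 and the ring. In both members the H4-C4 bond breaks and the H4-C3 bond forms. C6-C3 drops to a single bond, and C1-C7 drops to a single bond. C4-C1 rises to a double bond, and C7-C6 rises to a double bond. The varied group stands directly on a reacting atom, C4, whose bond to H4 is lost. Each product has C3 as a methylene carbon between the vinyl group and a conjugated diene that runs from C6 to C4, with the ring on C4.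

Gaps of 1.0 kcal/mol or less are left uncalled; all barriers here are electronic energies from one level, B3LYP-D3(BJ)/def2-SVP; no structure is optimised anew in the solvent model: the geometries are the gas-phase ones; for either member a barrier is the height above the reactant at its lowest located minimum. In the gas phase the barrier is 39.7 kcal/mol for the cyclobutyl member and 41.4 kcal/mol for the 1,3-dioxolan-2-yl member, a gap of 1.7 kcal/mol with the cyclobutyl member as the lower. The cyclobutyl member comes to a barrier of 40.6 kcal/mol in a conductor-like polarizable continuum model of acetonitrile, the 1,3-dioxolan-2-yl member to one of 41.6 kcal/mol: 1.0 kcal/mol apart, and so too close to call. The barriers move by +0.9 kcal/mol for the cyclobutyl member and by +0.2 kcal/mol for the 1,3-dioxolan-2-yl member between the gas phase and the conductor-like model of acetonitrile; the 1,3-dioxolan-2-yl member's barrier less the cyclobutyl member's makes a gap of +1.7 kcal/mol before the change and of +1.0 kcal/mol after, a move of 0.7 kcal/mol. For the 243 pairs counted in this class, which 139 reactions make up, a single barrier moves by a median of 0.6 kcal/mol, the gap of a pair by a median of 0.1 kcal/mol, signs left aside; eight of ten gaps stay within 0.4 kcal/mol; of the 113 pairs whose gap is called in the gas phase, the order in the conductor-like model of acetonitrile is the same in 105, the reverse in none and too close to call in 8; this pair is among those counted. Should a further pair of this class come up, the gap in the conductor-like model of acetonitrile is usually found within 0.4 kcal/mol of the gap in the gas phase; the barriers themselves move at least twice as far: 0.6 kcal/mol in the median against 0.1 kcal/mol; these numbers leave aside how near the continuum model comes to the truth. Worked on this pair: a move of 0.7 kcal/mol, beyond the allowance of 0.4 kcal/mol; the pair's order, called in the gas phase, comes too close to call in the conductor-like model of acetonitrile.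

How often such an estimate holds was counted on some computed cases of the class; for further cases it may hold less often.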